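I start with what is drawn: `[CH2:5]=[CH2:4].C[C:1](C)=[CH:3]N>>[CH:5]#[CH:4].C[CH:1](C)[CH2:3]N`. C1 carries two methyl groups. C3, its partner in the double bond, carries the amino group and one hydrogen of its own. The other molecule is ethylene. C4 and C5 are its two carbons, and each holds two hydrogens, one of them named: H4 sits on C4 and H5 on C5.

Now I read off the changes. C1-H5 forms. C3-H4 forms. C5-H5 breaks. C4-H4 breaks. C4-C5 rises to a triple bond, and acetylene stands on the right. C1-C3 drops to a single bond. So two hydrogens leave one carbon pair and land on another: H5 goes to the carbon with the methyl groups, H4 to the carbon with the amino group. The reacting atoms are C1, C3, C4, C5, H4 and H5, and at the transition state they form a ring of six atoms.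

What should such a step look like from the structures alone? The forecaster judged ethylene a very poor source of hydrogen. It argued that making the triple bond should cost more than saturating the other double bond recovers. It concluded that the step should be clearly uphill. The transition state should then look like the products, with both hydrogens far along toward C1 and C3. The forecaster reasoned that the height of the barrier should follow from the poor source and the uphill outcome.

The forecaster reasoned that the nitrogen lone pair should make C3 less eager for its hydrogen. It expected C4-H4 to be largely broken before C3-H4 gained much strength. That should make C4-H4 the bond that changes earlier of the two. The forecaster pictured both transfers coupled through one six-center array. It expected a single transition state on a path with one stage.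

Now I turn to the calculation and take one question at a time. I fix the terms. Barriers are counted from the complex of the two partners; unless something else is named they are given in electronic energy, in the gas phase, at B3LYP-D3(BJ)/def2-SVP. The bond orders are of Wiberg's kind, in the IAO basis.

I need four distances: C1-H5, C3-H4, C5-H5 and C4-H4. I take a point near the start of the stretch. At 4% of the stretch of the path in which the bonds change the electronic energy at B3LYP-D3(BJ)/def2-SVP in the gas phase is 24.5 kcal/mol above the complex of the two partners, with C1-H5 at 1.86 Å (bond order 0.06), C3-H4 at 1.83 Å (0.06), C5-H5 at 1.10 Å (0.89), C4-H4 at 1.09 Å (0.90).

Next I go to the top of the climb. Where does the transition state lie? In the calculation, the transition state lies at 47% of the stretch of the path in which the bonds change. I read the same four bonds there. At 47% of the stretch of the path in which the bonds change the electronic energy at B3LYP-D3(BJ)/def2-SVP in the gas phase is 64.4 kcal/mol above the complex of the two partners, with C1-H5 at 1.24 Å (bond order 0.62), C3-H4 at 1.36 Å (0.48), C5-H5 at 1.55 Å (0.31), C4-H4 at 1.37 Å (0.45).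

Two of these bonds I compare directly. At the transition state, C5-H5 and C1-H5 are about equally far along. Is this saddle point early, central or late? The blind forecast that the transition state would be late does not hold: judged by how far the bond changes have come, the transition state is central.

Now the height. The climb comes out as a barrier of 64.4 kcal/mol in electronic energy above the complex of the two partners at B3LYP-D3(BJ)/def2-SVP in the gas phase. Beside it stands a barrier of 68.5 kcal/mol in electronic energy above the complex of the two partners at ωB97M-V/def2-TZVP//B3LYP-D3(BJ)/def2-SVP in the gas phase. The blind forecast of 58.0 kcal/mol for the barrier in electronic energy above the complex of the two partners at B3LYP-D3(BJ)/def2-SVP in the gas phase was 6.4 kcal/mol too low.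

Do the bonds change together or one after the other? I check the pair on the H4 side, then the pair on the H5 side. C4-H4 is half changed at 46% of the stretch of the path in which the bonds change, and C3-H4 is half changed at 46% of that stretch. C5-H5 is half changed at 38% of that stretch, and C1-H5 is half changed at 39% of that stretch. On the sequence, the blind forecast that C4-H4 would change before C3-H4 along the path stays open: the calculation does not settle it. For the profile as a whole, the forecast that the path would run in one stage holds: the path runs in one stage.

One look remains, on the far side of the saddle point. I read the same four bonds once more. At 75% of the stretch of the path in which the bonds change the electronic energy at B3LYP-D3(BJ)/def2-SVP in the gas phase is 52.8 kcal/mol above the complex of the two partners, with C1-H5 at 1.09 Å (bond order 0.85), C3-H4 at 1.13 Å (0.84), C5-H5 at 1.79 Å (0.09), C4-H4 at 1.72 Å (0.11). The point at 75% of that stretch is not the path's end: its energy stands 26.8 kcal/mol above the minimum at the product end of the path. The step carries a reaction energy of 26.0 kcal/mol in electronic energy between the minima at the two ends of the path at B3LYP-D3(BJ)/def2-SVP in the gas phase.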